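Which groups sit on the reacting atoms? The reactant is `C=[C:2]([C:4](=O)O)[C:3](=O)[C:7](=C)C`. C2 is an alkene carbon with a terminal methylene group on it. It also bears C4, the carbon of the carboxylic acid group, and C3, the carbon of the ketone. On the other side of C3 stands C7, again an alkene carbon, which carries a methylene end and a methyl group.

What has to change? The products are `C=[C:7](C)[C:4](=O)O` and `C=[C:2]=[C:3]=O`. The acid carbon moves from one alkene carbon to the other. C4-C7 forms, C4-C2 breaks and C3-C7 breaks. C3-C2, drawn single in the reactant, rises to a double bond in the cumulated product. The reacting atoms C2, C3, C7 and C4 form a ring of four atoms at the transition state.

What would one say from the structures alone? The forecaster reasoned that a transfer across four centres forces the acid carbon to bridge two carbons at once, so the barrier should be costly compared with a shift through a wider ring. It reasoned that one molecule becoming two, with a cumulated product, should place the transition state late, close to the separating fragments. The forecaster thought that stretching C3-C7 would free C7 to accept C4, so C3-C7 was expected to change before C4-C2. The whole motion was expected to be continuous, in one stage, with no resting place on the way.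

Two conventions are needed to follow the path. For the energies, barriers are counted from the minimum at the reactant end of the path; unless something else is named they are given in electronic energy, in the gas phase, at B3LYP-D3(BJ)/def2-SVP. For the bonds, the bond orders are of Wiberg's kind, in the IAO basis.

Where does the top of the path lie, and how do the three bonds stand there? In the calculation, the transition state lies at 46% of the stretch of the path in which the bonds change. At that place, 46% into the stretch of the path in which the bonds change, the electronic energy at B3LYP-D3(BJ)/def2-SVP in the gas phase stands at 84.3 kcal/mol above the minimum at the reactant end of the path; C4-C7 is 1.82 Å long (bond order 0.56), C4-C2 is 1.55 Å long (0.83), C3-C7 is 2.25 Å long (0.23).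

How high is the climb? The path's own top corresponds to a barrier of 84.3 kcal/mol in electronic energy above the minimum at the reactant end of the path at B3LYP-D3(BJ)/def2-SVP in the gas phase. A single-point energy on the same geometries yields a barrier of 87.2 kcal/mol in electronic energy above the minimum at the reactant end of the path at ωB97M-V/def2-TZVP//B3LYP-D3(BJ)/def2-SVP in the gas phase. On the height, the blind forecast of 58.0 kcal/mol for the barrier in electronic energy above the minimum at the reactant end of the path at B3LYP-D3(BJ)/def2-SVP in the gas phase came out 26.3 kcal/mol too low.

How does the position of the top compare with the progress of the bonds? The blind forecast that the transition state would be late does not hold: judged by how far the bond changes have come, the transition state is central.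

Do the two breaking bonds go one by one? The computed bond orders say that C3-C7 is half changed at 32% of the stretch of the path in which the bonds change, while C4-C2 is half changed at 75% of that stretch. As to the sequence, the blind forecast that C3-C7 would change before C4-C2 along the path holds: along the path C3-C7 changes before C4-C2. For the migrating acid carbon's two bonds, along the path C4-C2 lags behind C4-C7.

Is there any pause on the way? Regarding the shape of the profile, the blind forecast that the path would run in one stage holds: the path has a single stage.

What remains to look at is the bond from C4 to its old partner C2, near the product end. There, 99% into the stretch of the path in which the bonds change, the electronic energy at B3LYP-D3(BJ)/def2-SVP in the gas phase stands at 48.1 kcal/mol above the minimum at the reactant end of the path; C4-C7 is 1.50 Å long (bond order 0.98), C4-C2 is 2.24 Å long (0.13), C3-C7 is 2.89 Å long (0.01).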